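Let us start with what the forecaster has on the board and what it lacks. It has the two sides of the step, the bonds that change, the level and the medium, and it has no number from the calculation.

Here is the step as drawn: `O=[c:4]1[o:3][n:1][c:8](-[c:2]2ccc(-c3ccoc3)s2)[o:6]1>>O=[C:4]=[O:3].c1cc(-c2cc[c:2]([N:1]=[C:8]=[O:6])s2)co1`. As drawn, from left to right, this step is a loss of carbon dioxide from a dioxazolone to an isocyanate (the Lossen type).

We read the left side slowly. The five-membered ring runs C4, O3, N1, C8, O6 and back to C4. C4 carries an exocyclic oxygen, and C8 carries C2, a carbon of a thiophene ring. That thiophene ring bears a furan ring on its other carbon next to sulfur. On the right, C4 and O3 depart with the exocyclic oxygen as carbon dioxide. C2 now sits on N1, and C8 links N1 and O6 in the isocyanate. On the drawing, C2-N1 forms, while C2-C8, N1-O3 and C4-O6 break.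

The forecaster reasoned that C2 should migrate readily. It argued that the sulfur-containing ring would donate into the positive character developing at that carbon, and that the furan ring would add a little more donation. The forecaster judged that the barrier should sit somewhat below that of an alkyl analogue. It reasoned that the loss of carbon dioxide would give a strong push. It argued that the weak nitrogen-oxygen bond would still have to stretch a good deal before the migration gained momentum, and that this stretching would keep the barrier up.

The forecaster pictured C2 at the saddle point bridging C8 and N1 asymmetrically. It expected C2-C8 to be only modestly elongated, and it expected C2-N1 to be still long. The forecaster thought the ring bonds N1-O3 and C4-O6 would be well stretched. It concluded that a transition state with its ring bonds far along and its migration partly advanced would be central overall.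

Now we turn to the calculation. Our convention for the energies: what follows is electronic energy at ωB97M-V/def2-TZVP on geometries from B3LYP-D3(BJ)/def2-SVP in the gas phase, with each barrier counted from the minimum at the reactant end of the path, wherever nothing else is named. For the two ends of the path the calculation has a -38.3 kcal/mol reaction energy at ωB97M-V/def2-TZVP//B3LYP-D3(BJ)/def2-SVP in the gas phase, in electronic energy, between the minima at the two ends of the path. And the pass between them? In the calculation, on the geometries optimised at B3LYP-D3(BJ)/def2-SVP, the saddle point's and those of the minima on both sides, the barrier in electronic energy above the minimum at the reactant end of the path in the gas phase comes to 39.5 kcal/mol at B3LYP-D3(BJ)/def2-SVP, 35.5 kcal/mol at B3LYP-D3(BJ)/def2-TZVP, 41.2 kcal/mol at ωB97X-D/6-311+G(d,p), 47.5 kcal/mol at ωB97X-D/def2-SVP and 43.4 kcal/mol at ωB97M-V/def2-TZVP. The blind forecast of 33.0 kcal/mol for the barrier in electronic energy above the minimum at the reactant end of the path at ωB97M-V/def2-TZVP//B3LYP-D3(BJ)/def2-SVP in the gas phase came out 10.4 kcal/mol too low.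

Next comes the geometry of that saddle point, bond by bond. Take the bond that C2 has to give up. The optimised structures have C2-C8 at 1.44 Å at the reactant end of the path and C2-C8 at 1.49 Å at the transition state. The forecast of 1.72 Å for C2-C8 came out 0.23 Å too long.

Now the bond that C2 is making. It appears in the computed structures as C2-N1 at 1.37 Å at the product end of the path and C2-N1 at 2.10 Å at the transition state. The forecast of 2.15 Å for C2-N1 came out 0.05 Å too long, which counts as a hit.

The ring has its own pair of bonds to look at. The nitrogen-oxygen bond comes out as N1-O3 at 1.41 Å at the reactant end of the path and N1-O3 at 1.96 Å at the transition state. The carbon-oxygen bond comes out as C4-O6 at 1.38 Å at the reactant end of the path and C4-O6 at 2.00 Å at the transition state.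

Lengths alone leave us short of the electrons, so we add a further convention: by bond order is meant the Wiberg bond order in the IAO basis, by charge the IAO charge, at B3LYP-D3(BJ)/def2-SVP. The saddle point has C2-N1 with a bond order of 0.21 at the transition state, C2-C8 with a bond order of 0.91 and N1-O3 with a bond order of 0.34. The same structure has C4-O6 with a bond order of 0.27. Beside them stand C8-O6 with a bond order of 1.45 and O3-C4 with a bond order of 1.64.

We can also follow the two ring oxygens. The calculation assigns a charge of -0.21 e on O3 at the reactant end of the path and a charge of -0.32 e on O3 at the transition state. The other ring oxygen comes with a charge of -0.30 e on O6 at the reactant end of the path and a charge of -0.45 e on O6 at the transition state.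

How far has each bond come at the saddle point? C2-N1 has made 18% of its change in bond order, and C2-C8 has made 18% of its change in bond order. In the ring, N1-O3 has made 66% of its change in bond order, and C4-O6 has made 73% of its change in bond order. The path runs in one stage. On average the four forming and breaking bonds stand at 44% of their change in bond order at the transition state. The blind forecast that the transition state would be central holds: the saddle point is central.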